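The acetoxymethyl member is drawn as `CS[C:7](=[S:6])[O:9][C@H:4](CCCOC(C)=O)[CH3:5]>>CS[C:7]([SH:6])=[O:9].CC(=O)OCCC[CH:4]=[CH2:5]`, and the ethoxycarbonyl member as `CCOC(=O)CC[C@H:4]([CH3:5])[O:9][C:7](SC)=[S:6]>>CCOC(=O)CC[CH:4]=[CH2:5].CS[C:7](=[O:9])[SH:6]`. The pair shown is made of two reactions of a single class: each time, from left to right as drawn, a Chugaev elimination.

Both members share one reacting core. Each left-hand side is a single molecule in which C7, which bears a methylsulfanyl group, is double-bonded to S6 and singly bonded to O9. O9 is joined to the stereogenic carbon C4, which also bears the methyl carbon C5, and H5 is one of the hydrogens of C5. Each right-hand side holds two molecules: a small one made up of the methylsulfanyl group, C7, O9, S6 and H5, and a terminal alkene with C4 and C5 at its end. H5-S6 forms, while H5-C5 and C4-O9 break. C5-C4 rises to a double bond, O9-C7 rises to a double bond, and C7-S6 drops to a single bond. The one changed group stands at the outer end of the chain on C4. In the acetoxymethyl member, two methylene groups separate C4 from the acetoxymethyl group; in the ethoxycarbonyl member, two methylene groups separate C4 from the ethoxycarbonyl group. On both sides of both reactions, that group sits further off, neither on an atom whose bonds change nor next to one, and on the right-hand side the alkene carries it.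

Structures are not part of the comparison: reactants and products are the gas-phase ones in both media; the four reaction energies are electronic energies, computed at B3LYP-D3(BJ)/def2-SVP; reaction energies are ranked with their signs, the more negative being the lower, and not ranked at 1.0 kcal/mol or less apart; a reaction energy is, for both members, the difference between the separate, relaxed molecules of the two sides, left-hand side subtracted from right-hand side. In the gas phase the acetoxymethyl member shows a reaction energy of 21.1 kcal/mol, the ethoxycarbonyl member one of 21.9 kcal/mol, 0.8 kcal/mol from each other: no lower member is named. For the reaction energy in a conductor-like polarizable continuum model of toluene the calculation returns 19.5 kcal/mol for the acetoxymethyl member and 21.0 kcal/mol for the ethoxycarbonyl member: the acetoxymethyl member is lower in reaction energy by 1.5 kcal/mol. On paper, the ethoxycarbonyl member's reaction forwards and the acetoxymethyl member's backwards add up to an exchange, whose energy is the ethoxycarbonyl member's reaction energy less the acetoxymethyl member's. From the gas phase to the conductor-like model of toluene, -1.6 kcal/mol is the shift of the acetoxymethyl member's reaction energy and -0.9 kcal/mol that of the ethoxycarbonyl member's; with its sign, the difference is +0.8 kcal/mol before and +1.5 kcal/mol after the change, 0.7 kcal/mol apart. From 141 reactions of this class 124 pairs were formed and counted: the median shift of a reaction energy is 0.8 kcal/mol in size, the median change of a difference 0.3 kcal/mol; eight in ten differences change by 0.6 kcal/mol or less; a lower member can be named in the gas phase in 96 pairs: in the conductor-like model of toluene the same member is lower in 90, the other in none, and the call is too close in 6; the pairs counted for the class include this pair. In the case of one more pair from this class, the difference in the conductor-like model of toluene can be put equal to the one in the gas phase, a rule that is off by 0.6 kcal/mol or less eight times out of ten; the ranking is kept in 90 of 96 ranked pairs; single reaction energies are shifted at least twice as much, 0.8 kcal/mol against 0.3 kcal/mol in the median; what is measured is the change of medium, not the error of the continuum model. The rule, applied to this pair, misses by 0.7 kcal/mol, outside the 0.6 kcal/mol allowed; and a ranking is possible in the conductor-like model of toluene (the acetoxymethyl member lower) but not in the gas phase.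

How often such an estimate holds was counted on some computed cases of the class; for further cases it may hold less often.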